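The bonds to be made and broken carry their atom labels in this drawing: `CS[CH:5]=[C:1]=O.C1CO[CH:3]=[CH:7]C1>>CS[C@@H:5]1[C:1](=O)[C@H:3]2OCCC[C@@H:7]12`. As drawn, from left to right, this step is a [2+2] cycloaddition of a ketene with an alkene to a cyclobutanone. What do you have on the left? One partner is the open-chain ketene `CS[CH:5]=[C:1]=O`, in which C5 and C1 share a double bond. The other is `[CH:7]1=[CH:3]OCCC1`, a six-membered ring holding one oxygen atom and one carbon-carbon double bond, the one between C3 and C7. Which atoms do you have to join? C5 goes to C7, and C1 goes to C3, so two bonds form: C5-C7 and C1-C3. What gives way for them? As drawn, nothing breaks outright and no atom leaves; C5-C1 drops to a single bond, and C3-C7 drops to a single bond. What do you have on the right? One molecule, `CS[C@@H:5]1[C:1](=O)[C@H:3]2OCCC[C@H:7]21`, with a new four-membered ring made up of C1, C3, C7 and C5, a cyclobutanone that shares the edge C3-C7 with the six-membered ring. What sits at the reacting atoms? On C5 you find a methylthio group and one hydrogen, on C3 the ring oxygen, and on C1 the carbonyl oxygen. The product as drawn also gives you three stereocentres, at C3, C5 and C7. The class is one in which two molecules become one; everything here is at B3LYP-D3(BJ)/def2-SVP in the gas phase, the geometries and harmonic frequencies too; the two reaction energies told here are taken between the separate, relaxed molecules of the two sides, as the product side's energy less the reactant side's. This step's reaction energy: -19.9 kcal/mol in electronic energy, -16.3 kcal/mol with zero-point energy; the correction is +3.6 kcal/mol. Every vibration keeps some energy even at absolute zero, its zero-point energy; two molecules end as one, so free motion has turned into further vibrations, and the product side holds more zero-point energy. For the 22,029 computed steps of whatever class in which two molecules become one, the largest with 28 non-hydrogen atoms, the corrections centre on a median of +4.5 kcal/mol, with four in five between +3.4 kcal/mol and +5.6 kcal/mol; where no class is known, add 4.5 kcal/mol to the electronic reaction energy and keep a margin of 1.1 kcal/mol. That count is mostly of cycloadditions, though, and a whole class of any kind can lie outside its margin. Set apart as this class, 85 counted steps show a median correction of +4.1 kcal/mol, with +3.5 kcal/mol to +5.0 kcal/mol for four in five; the step told here stands inside that range. The reaction energy with zero-point energy of a further step of this class is estimated by its electronic reaction energy plus 4.1 kcal/mol, the margin being 0.9 kcal/mol (how far that range reaches from its median); a margin here is on the correction alone, not on the reaction energy's own accuracy. For this step the coarser estimate is -15.4 kcal/mol, the computed value -16.3 kcal/mol: 0.9 kcal/mol away, inside the coarser rule's margin of 1.1 kcal/mol. By the class's rule the estimate is -19.9 kcal/mol plus 4.1 kcal/mol, or -15.8 kcal/mol: a gap of 0.5 kcal/mol to the computed -16.3 kcal/mol, inside that rule's margin of 0.9 kcal/mol; of the two the class's rule lands nearer.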